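`CO[C:1]1=[C:4](C)[C@H:6]2[CH:2]=[C:5](C(F)(F)F)[C@@H:8]1[C:3](=O)[O:11]2>>O=[C:3]=[O:11].CO[c:1]1[cH:8][c:5](C(F)(F)F)[cH:2][cH:6][c:4]1C`

`CO[C:1]1=[C:4](C)[C@H:6]2[CH:2]=[C:5](C)[C@@H:8]1[C:3](=O)[O:11]2>>CO[c:1]1[cH:8][c:5](C)[cH:2][cH:6][c:4]1C.O=[C:3]=[O:11]`

The two reactions drawn here belong to one class: read from left to right, each is a retro-Diels-Alder loss of carbon dioxide from the bicyclic adduct of a 2-pyrone and an alkyne.

Everything but one group is shared by the trifluoromethyl member and the methyl member. Each starts from a bridged bicycle: a six-membered carbon ring spanned across opposite corners by an ester bridge. In both, the bridgeheads are C6 and C8, each carrying one hydrogen. C8 carries the carbonyl carbon C3, C6 carries the ring oxygen O11, and C3 and O11 are bonded to each other. The other two sides of the bicycle are alkene bridges. One runs from C1 to C4, with a methoxy group on C1 and a methyl group on C4. The other runs from C2 to C5, with a hydrogen on C2.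

Two bonds break in each reaction, C8-C3 and C6-O11, and no bond forms between separate atoms. The ester bridge comes away whole as carbon dioxide, and O11-C3 rises to a double bond. The carbon ring stays in one piece and ends up as a benzene ring.

The one change is the group on C5: trifluoromethyl in the trifluoromethyl member, methyl in the methyl member. As drawn, C5 is at neither end of a breaking bond. It is bonded directly to C8, one end of a breaking bond, and stands two bonds from C6, an end of the other. The products are carbon dioxide and a benzene ring with the varied group on C5, para to the methyl group on C4 and meta to the methoxy group on C1.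

The kind of energy and the medium stay the same throughout: electronic energy, in the gas phase; both levels use one set of geometries, optimised at B3LYP-D3(BJ)/def2-SVP; the zero of both barriers is the reactant at its lowest located minimum; a gap is called only where it is larger than 1.0 kcal/mol.

For the trifluoromethyl member the barrier at B3LYP/def2-SVP is 12.6 kcal/mol, for the methyl member it is 11.2 kcal/mol; the methyl member's is the lower by 1.4 kcal/mol.

At B3LYP-D3(BJ)/def2-SVP, the trifluoromethyl member has a barrier of 12.2 kcal/mol and the methyl member one of 10.6 kcal/mol; the gap is 1.6 kcal/mol, and the lower barrier is the methyl member's.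

The barriers move by -0.4 kcal/mol for the trifluoromethyl member and by -0.6 kcal/mol for the methyl member between B3LYP/def2-SVP and B3LYP-D3(BJ)/def2-SVP; with its sign, as the methyl member's barrier less the trifluoromethyl member's, the gap reads -1.4 kcal/mol and then -1.6 kcal/mol: a move of 0.2 kcal/mol.

Taking the counted pairs of the class together, 329 pairs of 247 reactions, barriers move by 0.3 kcal/mol in the median, gaps by 0.1 kcal/mol, each taken without its sign; in eight of ten pairs the gap moves by 0.3 kcal/mol at most; of the 126 pairs with a called gap at B3LYP/def2-SVP the order is the same at B3LYP-D3(BJ)/def2-SVP for 116, the other way round for none and too close to call for 10; the class's count takes in this pair too.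

For a further pair of this class, carry the gap over from B3LYP/def2-SVP to B3LYP-D3(BJ)/def2-SVP unchanged and allow 0.3 kcal/mol, which covers eight cases of ten; against a gap's 0.1 kcal/mol, a barrier's own median move is 0.3 kcal/mol: twice as much or more; these numbers leave aside how near either level comes to the truth.

Worked on this pair: a move of 0.2 kcal/mol, within the allowance of 0.3 kcal/mol; the methyl member has the lower barrier at B3LYP/def2-SVP and at B3LYP-D3(BJ)/def2-SVP alike: the order holds.

How often such an estimate holds was counted on some computed cases of the class; for further cases it may hold less often.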